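On seeing `COC(=O)[C:1](C)=[N+:6]=[N-:5].C[C:7]#[C:2]C1OCCO1>>COC(=O)[C@:1]1(C)[N:6]=[N:5][C:7](C)=[C:2]1C1OCCO1`, the forecaster judged that the diazo ester would serve as the three-atom component and the internal alkyne as the two-atom one. The step drawn here, read from left to right, is a 1,3-dipolar cycloaddition of a diazo compound to an alkyne. Partner A is `COC(=O)[C:1](C)=[N+:6]=[N-:5]`, which bears C1, N5 and N6, and partner B is `C[C:7]#[C:2]C1OCCO1`, which bears C2 and C7.

Start with the drawing. C1 is the diazo carbon, and it carries a methyl group and a methyl ester. N6 stands next to it, and N5 is the terminal nitrogen. The alkyne joins C7, which carries a methyl group, to C2, which carries the ring carbon of a dioxolane. The new bonds are C1-C2 and N5-C7, and they close a five-membered ring holding C1, N6, N5, C7 and C2. In the product C1 is a quaternary carbon, C1-N6 has dropped from a double to a single bond, the two nitrogens are joined by a double bond, and C2 and C7 are joined by a double bond.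

From these structures the forecaster reasoned that the alkyne would be only weakly polarized. The forecaster argued that the substitution on C1 and C2 would resist bond formation at that end. It reasoned, mistakenly, that the new carbon-carbon bond would be the shorter of the two in the product, though a carbon-carbon single bond is normally longer than a carbon-nitrogen one. The forecaster concluded that C1-C2 should be somewhat shorter than N5-C7 at the transition state. The step was expected to be a demanding one. The alkyne would give up a pi bond, the diazo group would have to bend, and the new quaternary centre at C1 would cost energy. The forecaster judged that these costs would set the height of the barrier. Both new bonds should still be long next to their product values, and the alkyne should be only partly bent. The forecaster concluded that the transition state would be central.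

Now for the calculated path. The path runs in one stage. The orbitals of the two separate partners come in here. The gap from the HOMO of partner B to the LUMO of partner A at B3LYP-D3(BJ)/def2-SVP, 5.2 eV, is smaller than the gap from the HOMO of partner A to the LUMO of partner B at B3LYP-D3(BJ)/def2-SVP, 7.2 eV.

The structure at the top of the path comes next, and the carbon-carbon contact is the place to begin. That structure has a C1-C2 distance of 2.28 Å at the transition state. The forecast of 2.25 Å for C1-C2 was 0.03 Å too short, which counts as a hit. The contact at the nitrogen end stands as an N5-C7 distance of 2.22 Å. The forecast of 2.40 Å for N5-C7 was 0.18 Å too long. The forecast that C1-C2 would be shorter than N5-C7 at the transition state does not hold. Once the ring has closed, the optimised structure has a C1-C2 distance of 1.51 Å at the product end of the path and an N5-C7 distance of 1.44 Å.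

Bond orders come in at this point, and the charges are IAO charges and the bond orders are of Wiberg's kind, in the IAO basis, at B3LYP-D3(BJ)/def2-SVP. The structure at the top carries C1-N6 with a bond order of 1.24 at the transition state, C2-C7 with a bond order of 2.46 and N6-N5 with a bond order of 2.29. For the new bonds, the bond order of C1-C2 at the transition state, 0.28, and that of N5-C7, 0.29, are about the same. C1-C2 stands at 29% of its change in bond order at the transition state, and N5-C7 stands at 27% of its change in bond order. On average the two forming bonds stand at 28% of their change in bond order. The blind forecast that the transition state would be central does not hold: the transition state is early.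

The atoms of the diazo end can be followed as well. The diazo carbon starts with a charge of -0.10 e on C1 at the reactant end of the path and then shows a charge of -0.01 e on C1 at the transition state. The terminal nitrogen starts with a charge of -0.11 e on N5 at the reactant end of the path and then shows a charge of -0.08 e on N5 at the transition state.

Energy comes last. Unless something else is named, an energy here is an electronic energy at ωB97M-V/def2-TZVP on geometries from B3LYP-D3(BJ)/def2-SVP in the gas phase and a barrier is counted from the complex of the two partners. For the whole step the calculation arrives at a -43.9 kcal/mol reaction energy at ωB97M-V/def2-TZVP//B3LYP-D3(BJ)/def2-SVP in the gas phase, in electronic energy, between the minima at the two ends of the path. The climb to the top of the path comes out as a 23.7 kcal/mol barrier at ωB97M-V/def2-TZVP//B3LYP-D3(BJ)/def2-SVP in the gas phase, in electronic energy, above the complex of the two partners. The blind forecast of 22.0 kcal/mol for the barrier in electronic energy above the complex of the two partners at ωB97M-V/def2-TZVP//B3LYP-D3(BJ)/def2-SVP in the gas phase was 1.7 kcal/mol too low, which counts as a hit.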